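Look at the groups on the reacting atoms in `CC(=O)[CH:5]=[N+:4]=[N-:1].FC(F)(F)[N:8]=[CH2:2]>>CC(=O)[C@H:5]1[N:4]=[N:1][N:8](C(F)(F)F)[CH2:2]1`: an acetyl group and one hydrogen sit on C5, and a trifluoromethyl group sits on N8. The step drawn here, read from left to right, is a 1,3-dipolar cycloaddition of a diazo compound to an imine. What are the two molecules on the left? One is a diazo ketone, with C5, N4 and N1 as its diazo unit: N4 bears a formal positive charge and N1 a formal negative one. The other is the imine, whose C2 is a methylene end, double-bonded to N8. What stands on the right? You have one neutral molecule, with a five-membered ring of C5, N4, N1, N8 and C2. Which bonds are new? C5-C2 forms between the diazo carbon and the methylene end, and N1-N8 forms between the terminal nitrogen of the diazo unit and the imine nitrogen. Which bonds are gone? No pair of atoms is parted outright, but C5-N4 drops to a single bond, and C2-N8 drops to a single bond. N8 ends with three single bonds, to C2, N1 and the trifluoromethyl carbon. C5 has four different neighbours, namely hydrogen, the acetyl carbon, N4 and C2, and you see it drawn with one defined configuration. Electronic energies in the gas phase are used throughout; both levels are run on one set of geometries, from B3LYP-D3(BJ)/def2-SVP; by reaction energy is meant the difference between the separate, relaxed molecules of the two sides. This step's reaction energy reads -20.1 kcal/mol at B3LYP-D3(BJ)/def2-SVP and -12.7 kcal/mol at B3LYP-D3(BJ)/def2-TZVP, a shift of +7.4 kcal/mol. For this class (68 counted steps), shifts run from +5.6 kcal/mol to +8.4 kcal/mol in eight cases of ten, with a median of +6.8 kcal/mol; this step, one of those counted, lies inside that span. For a further step of this class, the estimate of the reaction energy at B3LYP-D3(BJ)/def2-TZVP is the value at B3LYP-D3(BJ)/def2-SVP plus 6.8 kcal/mol, give or take 1.6 kcal/mol, that span's farthest reach from its median; the margin is on the shift between the two levels alone, not on how accurate either level is. Worked on this step, -20.1 kcal/mol plus 6.8 kcal/mol makes -13.3 kcal/mol, where B3LYP-D3(BJ)/def2-TZVP gives -12.7 kcal/mol, a gap of 0.6 kcal/mol, inside the margin. On the same geometries the more reliable ωB97M-V/def2-TZVP gives this step a reaction energy of -22.3 kcal/mol.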